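`COc1cccc([C@H:9]2[CH:7]=[C:5](C(F)(F)F)[O:3]2)c1`

A: Start with the left-hand drawing. C9 carries one hydrogen and an aryl ring, and that aryl ring has a methoxy group meta to C9. C5 carries the trifluoromethyl group. C7 is bonded to both C5 and C9 and bears one hydrogen. O3 is bonded to C5 and to C9. The reaction as drawn is `COc1cccc([C@H:9]2[CH:7]=[C:5](C(F)(F)F)[O:3]2)c1>>COc1cccc(/[CH:9]=[CH:7]/[C:5](C(F)(F)F)=[O:3])c1`.

B: The ring on the left has four atoms, one of them oxygen. What class of step is this, as drawn?

A: As drawn, from left to right, this step is a four-electron ring opening of a 2H-oxete.

B: Now go through the two drawings bond by bond.

A: On the left O3-C9 is a single bond, and on the right it is gone, so O3-C9 breaks. On the right C5 is a carbonyl carbon that still bears the trifluoromethyl group, and O3-C5 rises to a double bond. C7-C9 rises to a double bond, and C9 keeps the aryl ring. C5-C7 drops to a single bond.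

B: Those are the two ends of the path. What are the energies counted from, and what do you mean by bond order?

A: Barriers are counted from the minimum at the reactant end of the path; unless something else is named they are given in electronic energy, in the gas phase, at B3LYP-D3(BJ)/def2-SVP. By bond order is meant the Wiberg bond order in the IAO basis. The path runs in one stage.

B: Look at O3-C9, the bond that breaks. How long is it on the way up to the transition state, and what is its bond order?

A: At 51% of the stretch of the path in which the bonds change the electronic energy at B3LYP-D3(BJ)/def2-SVP in the gas phase is 14.2 kcal/mol above the minimum at the reactant end of the path, with O3-C9 at 1.94 Å (bond order 0.55).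

B: Where does the transition state itself lie?

A: The transition state lies at 57% of the stretch of the path in which the bonds change.

B: How high is it?

A: The transition state carries a 14.5 kcal/mol barrier in electronic energy above the minimum at the reactant end of the path at B3LYP-D3(BJ)/def2-SVP in the gas phase, beside an 18.7 kcal/mol barrier in electronic energy above the minimum at the reactant end of the path at ωB97M-V/def2-TZVP//B3LYP-D3(BJ)/def2-SVP in the gas phase.

B: How far has the bond change come there?

A: Judged by how far the bond change has come at the transition state, 50% (under 40% early, over 60% late), the transition state is central; the per cent of the stretch says where it lies on the way, which is another measure.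

B: And at what point does O3-C9 reach its own midpoint?

A: O3-C9 reaches half of its change at 57% of the stretch of the path in which the bonds change.

B: Then take O3-C9 on the other side of the transition state. What are its length and bond order there?

A: At 94% of the stretch of the path in which the bonds change the electronic energy at B3LYP-D3(BJ)/def2-SVP in the gas phase is 4.6 kcal/mol above the minimum at the reactant end of the path, with O3-C9 at 2.27 Å (bond order 0.14). At 94% of that stretch the path is not yet at its end: the energy there lies 38.3 kcal/mol above the minimum at the product end of the path. The whole step has a reaction energy in electronic energy between the minima at the two ends of the path at B3LYP-D3(BJ)/def2-SVP in the gas phase that comes to -33.7 kcal/mol.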